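Let us put the two molecules on the board: `CC[CH:7]=[N+:2]=[N-:1]` and `COC[C:4]#[CH:8]`. Both paths start from this pair and use the same reacting atoms. The chain C7, N2, N1 has an ethyl group on C7, and the triple bond C4-C8 has a methoxymethyl group on C4 and a hydrogen on C8. Each end of the chain has to find a carbon of the triple bond, and the product is a five-membered ring built from all five of these atoms. In both products C7-N2 drops to a single bond and C4-C8 drops from a triple to a double bond. Nothing in that description tells us which end meets which carbon, and that is the fork.

One way round is `CC[CH:7]=[N+:2]=[N-:1].COC[C:4]#[CH:8]>>CC[C@H:7]1[N:2]=[N:1][CH:8]=[C:4]1COC`. Here C7-C4 forms and N1-C8 forms, and the substituted carbon ends up bonded to carbon. We call this the substituted carbon at carbon path. The other way round is `CC[CH:7]=[N+:2]=[N-:1].COC[C:4]#[CH:8]>>CC[C@H:7]1[N:2]=[N:1][C:4](COC)=[CH:8]1`. Now C7-C8 forms and N1-C4 forms, and the substituted carbon ends up bonded to nitrogen, which gives us the substituted carbon at nitrogen path. The two products, `CC[C@H:7]1[N:2]=[N:1][CH:8]=[C:4]1COC` and `CC[C@@H:7]1[CH:8]=[C:4](COC)[N:1]=[N:2]1`, are isomers: the ring carbon with the methoxymethyl group stands next to C7 in one and next to N1 in the other.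

That leaves three questions on the board. How far has each new bond come when the system reaches its transition state? How high is each barrier? And where do the two transition states differ?

We begin with the bonds. Charges are IAO charges and bond orders are Wiberg bond orders in the IAO basis, at B3LYP-D3(BJ)/def2-SVP. On each path the reacting atoms at the transition state form a ring of five atoms. For the path that joins C7 to C4, C7-C4 has made 28% of its change in bond order at the transition state of the substituted carbon at carbon path, and N1-C8 has made 23% of its change in bond order. For the path that joins C7 to C8, C7-C8 has made 29% of its change in bond order at the transition state of the substituted carbon at nitrogen path, and N1-C4 has made 20% of its change in bond order. Where does that place the two saddle points along their paths? The transition state is early in both paths.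

Now to the heights of the two barriers. What follows is electronic energy at ωB97M-V/def2-TZVP on geometries from B3LYP-D3(BJ)/def2-SVP in the gas phase, with each barrier counted from the separated molecules, wherever nothing else is named. Side by side, going from the substituted carbon at carbon path to the substituted carbon at nitrogen path lowers the barrier in electronic energy above the separated molecules at ωB97M-V/def2-TZVP//B3LYP-D3(BJ)/def2-SVP in the gas phase by 1.9 kcal/mol, from 13.6 kcal/mol to 11.7 kcal/mol. On these barriers, the substituted carbon at nitrogen path is favoured over the substituted carbon at carbon path, of the paths computed.

What do the reacting atoms look like at the two saddle points? We start with C7, the carbon of the chain, where the charge on C7 at the transition state of the substituted carbon at carbon path, -0.14 e, and that at the transition state of the substituted carbon at nitrogen path, -0.12 e, are about the same. At the other end of the chain, the calculation has -0.10 e on N1 at the transition state of the substituted carbon at carbon path and -0.12 e on N1 at the transition state of the substituted carbon at nitrogen path. The carbon with the hydrogen comes out with -0.25 e on C8 at the transition state of the substituted carbon at carbon path and -0.25 e on C8 at the transition state of the substituted carbon at nitrogen path. The carbon with the methoxymethyl group shows -0.09 e on C4 at the transition state of the substituted carbon at carbon path and -0.08 e on C4 at the transition state of the substituted carbon at nitrogen path.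

What of the two isomeric products, each set against the starting pair? The reaction energy in electronic energy between the separate, relaxed molecules of the two sides at ωB97M-V/def2-TZVP//B3LYP-D3(BJ)/def2-SVP in the gas phase on the substituted carbon at carbon path, -60.3 kcal/mol, and that on the substituted carbon at nitrogen path, -60.7 kcal/mol, are about the same.

One comparison remains for the board. The barrier in electronic energy above the separated molecules at B3LYP-D3(BJ)/def2-SVP in the gas phase on the substituted carbon at nitrogen path, 8.2 kcal/mol, is lower than that on the substituted carbon at carbon path, 10.3 kcal/mol.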